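Take the step as drawn, `c1ccc([C:1](c2ccccc2)=[O+:5][O-:6])cc1.[NH3:2]>>c1ccc([C:1](c2ccccc2)([O:5][OH:6])[NH2:2])cc1`, and start with what sits on the reacting atoms: C1 carries two phenyl rings and O5, while N2 carries three hydrogens, one of them named H2. The step drawn here, read from left to right, is an addition of an N-H bond across a carbonyl oxide. What is on the left side? You have two molecules there. One is the carbonyl oxide, a chain of three atoms with a double bond from C1 to O5 and a single bond from O5 to O6. O5 bears a formal plus charge, O6 bears a formal minus charge, and O6 has no hydrogen on it. The other molecule is ammonia, neutral, with N2 bonded to hydrogens alone. And the right side? You find one neutral molecule, a hydroperoxide with an amino group on its carbon. Which bonds are new there? C1-N2 forms and joins the two molecules, and O6-H2 forms at the end of the chain. Which bond is gone? N2-H2 breaks: H2 passes from N2 to O6, and N2 ends up with two hydrogens. C1-O5 drops to a single bond, and both formal charges are gone from the drawing. What surrounds C1 in the product? Four neighbours, each joined by a single bond. The two levels differ in how the energy is computed, not in the structures: the geometries are those of B3LYP-D3(BJ)/def2-SVP; reaction energies are differences between the separate, relaxed molecules of the two sides; the energies are electronic, in the gas phase. The reaction energy of this step is -43.8 kcal/mol at M06-2X/def2-TZVP, -43.2 kcal/mol at ωB97M-V/def2-TZVP; the shift is +0.6 kcal/mol. Among the 41 steps counted for this class, the same change of level shifts the reaction energy by +0.9 kcal/mol in the median, by +0.4 kcal/mol to +1.6 kcal/mol in eight of ten; among those counted, this step lies inside that span. For a further step in this class, the class's rule gives that step's reaction energy at ωB97M-V/def2-TZVP as the one at M06-2X/def2-TZVP plus 0.9 kcal/mol; 0.7 kcal/mol is the margin, that span's farthest reach from its median; the margin is on the shift between the two levels alone, not on how accurate either level is; 0.7 kcal/mol of margin on a median of 0.9 kcal/mol is more than half: what carries to a further step is the direction of the shift more than its size. This step by the rule: -43.8 kcal/mol plus 0.9 kcal/mol comes to -42.9 kcal/mol, against -43.2 kcal/mol at ωB97M-V/def2-TZVP, 0.3 kcal/mol away, inside the margin; taken over unchanged, the value at M06-2X/def2-TZVP would lie 0.6 kcal/mol from the one at ωB97M-V/def2-TZVP.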